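Which groups sit on the reacting atoms? In `C[CH:1]=[C:9](O)O`, an alkene, C9 carries two hydroxyl groups and no hydrogen, and its double-bond partner C1 carries a methyl group and one hydrogen. In `C=[CH:2][O:4]C`, methyl vinyl ether, C2 carries one hydrogen, the oxygen O4 and a double bond to a methylene end, and O4 carries a methyl group. The product as drawn is `C=[CH:2][CH:1](C)[C:9](O)(O)[O:4]C`. This step is classed by the bonds that change in it: a carbon-carbon bond forms, a carbon-oxygen bond forms, a carbon-oxygen bond breaks and a carbon-carbon double bond becomes a single bond; the other members are steps that start from two molecules, taken from a public data set and computed anew, that share this pattern. Of a structure only the changing bonds, and which of them have an atom in common, decide on membership; 10 non-hydrogen atoms is the largest member's size.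

Which bonds change, and between which atoms? Two new bonds join the molecules: C2-C1 forms and O4-C9 forms. C2-O4 breaks, which takes the methoxy group off C2 and places it on C9. C9-C1 drops to a single bond. At the saddle point C1, C2, O4 and C9 form a ring of four atoms.

What is new in the product? A vinyl group, made up of C2 and its methylene end, now stands on C1, beside the methyl group and the hydrogen there. C9 now bears three oxygen atoms, those of the two hydroxyl groups and O4 of the methoxy group.

The geometries come from B3LYP-D3(BJ)/def2-SVP; the barriers, electronic energies in the gas phase, count from the separated molecules.

The barrier of this step: 56.8 kcal/mol at M06-2X/def2-TZVP; 53.0 kcal/mol at ωB97M-V/def2-TZVP; the move, -3.8 kcal/mol. Eight of ten of the 179 steps of its class computed alike show a move between -4.1 kcal/mol and -1.7 kcal/mol, with a median of -2.8 kcal/mol: this step lies inside that span. What carries over to a next step computed alike is the barrier at M06-2X/def2-TZVP plus the class's median, with an allowance of 1.3 kcal/mol, as an estimate of the barrier at ωB97M-V/def2-TZVP: the sum lay that near in eight of ten or more of the steps counted. If nothing is added, this step's barrier at M06-2X/def2-TZVP is 3.8 kcal/mol off the one at ωB97M-V/def2-TZVP; once the median is added the distance is 1.0 kcal/mol (the sum: 54.0 kcal/mol): within the allowance. This step is one of the 179 steps counted.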